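What barrier and what transition state belong to the step `O=[c:3]1[o:9][n:4][c:7](-[c:5]2ccc(Cc3ccccc3)o2)[o:8]1>>O=[C:3]=[O:9].c1ccc(Cc2cc[c:5]([N:4]=[C:7]=[O:8])o2)cc1`?

At first sight the forecaster thought that the ring would expel carbon dioxide while the furan carbon C5 moved from C7 to N4. The step drawn here, read from left to right, is a loss of carbon dioxide from a dioxazolone to an isocyanate (the Lossen type).

The structures can be read as drawn. The reactant holds a five-membered ring of C3, O9, N4, C7 and O8. C3 carries the exocyclic oxygen, and C7 carries the furan ring through C5. That furan ring bears a benzyl group at its far position. Four bonds are drawn as changing: C5-N4 forms, while C5-C7, N4-O9 and C3-O8 break. C3 departs with O9 and its exocyclic oxygen, so O9-C3 rises to a double bond in carbon dioxide. C7 keeps N4 and O8, so C7-O8 rises to a double bond in the isocyanate.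

The forecaster reasoned that N4 would become electron deficient as the ring came apart. It pictured the C5-C7 bond sliding over to that developing vacant site. The forecaster concluded that this would be one concerted shift with no free nitrene along the way. It judged that the furan carbon would be electron rich. The forecaster argued that such a carbon would hold its bonding pair loosely toward an electron-poor acceptor. It expected the furan to migrate readily and to support the partly bridged transition state through its pi system. That help should lower the barrier. The forecaster also reasoned that two strong ring bonds would have to break while one carbon-nitrogen bond only partly formed, though it was mistaken to count the weak N4-O9 bond as strong. It thought that the carbon dioxide fragment would still be bent and unrelaxed at the top of the climb. The estimate of the barrier was thought to come from weighing this cost against the help of the furan.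

For the saddle point, the forecaster expected the two ring bonds that release carbon dioxide to be well on their way to breaking. It expected the shift of the furan to be only partway. The forecaster pictured C5 bridging C7 and N4, with C5-C7 clearly stretched and C5-N4 still long. It concluded that this mix of advanced ring opening and partial migration would place the transition state centrally.

Now the energies. The level is ωB97M-V/def2-TZVP//B3LYP-D3(BJ)/def2-SVP in the gas phase, the energies are given in electronic energy and a barrier is counted from the minimum at the reactant end of the path, unless something else is named. Overall, the step comes with a -45.2 kcal/mol reaction energy between the minima at the two ends of the path, in electronic energy at ωB97M-V/def2-TZVP//B3LYP-D3(BJ)/def2-SVP in the gas phase. How high is the climb on the way there? One set of structures, the saddle point and the minima on both sides as optimised at B3LYP-D3(BJ)/def2-SVP, gives a barrier in electronic energy above the minimum at the reactant end of the path in the gas phase of 39.0 kcal/mol at B3LYP-D3(BJ)/def2-SVP, 47.3 kcal/mol at M06-2X/def2-TZVP, 40.9 kcal/mol at ωB97X-D/6-311+G(d,p), 46.8 kcal/mol at ωB97X-D/def2-SVP and 42.8 kcal/mol at ωB97M-V/def2-TZVP. The blind forecast of 30.0 kcal/mol for the barrier in electronic energy above the minimum at the reactant end of the path at ωB97M-V/def2-TZVP//B3LYP-D3(BJ)/def2-SVP in the gas phase turned out 12.8 kcal/mol too low.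

Next comes the geometry, starting with the bond that ties the furan to the ring. The optimised structures have C5-C7 at 1.44 Å at the reactant end of the path and C5-C7 at 1.49 Å at the transition state. The forecast of 1.80 Å for C5-C7 turned out 0.31 Å too long.

The new bond to nitrogen is the next one to look at. The path closes with C5-N4 at 1.36 Å at the product end of the path, and its transition state has C5-N4 at 2.08 Å at the transition state. The forecast of 2.00 Å for C5-N4 turned out 0.08 Å too short, which counts as a hit.

The two remaining ring bonds that break begin as N4-O9 at 1.41 Å at the reactant end of the path and C3-O8 at 1.38 Å. The saddle structure then has N4-O9 at 1.95 Å at the transition state and C3-O8 at 1.97 Å.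

Lengths give one view of the structure, and electron counts give another. Charges are IAO charges and bond orders are Wiberg bond orders in the IAO basis, at B3LYP-D3(BJ)/def2-SVP. Around the migrating carbon the structure has C5-N4 with a bond order of 0.22 at the transition state and C5-C7 with a bond order of 0.90. The two ring bonds that break appear as N4-O9 with a bond order of 0.35 and C3-O8 with a bond order of 0.29. The two carbon-oxygen bonds that stay appear as C7-O8 with a bond order of 1.44 and O9-C3 with a bond order of 1.62. The ring oxygens carry -0.21 e on O9 at the reactant end of the path and -0.33 e on O9 at the transition state for O9, then -0.29 e on O8 at the reactant end of the path and -0.44 e on O8 at the transition state for O8.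

How far has each bond come? N4-O9 stands at 65% of its change in bond order, and C3-O8 stands at 70% of its change in bond order. C5-N4 stands at 19% of its change in bond order, and C5-C7 stands at 18% of its change in bond order. Along the path C3-O8 and N4-O9 change together. Along the path the bonds change in one stage. The four forming and breaking bonds have made 43% of their change in bond order on average at the transition state. On the position of the transition state along the path, the blind forecast that the transition state would be central holds: the transition state is central.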